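Here is the reaction on the board: `[CH:7]#[N+:8][CH2-:9].COc1ccccc1[C:4]#[C:5]C>>COc1ccccc1[C:4]1=[C:5](C)[CH2:9][N:8]=[CH:7]1`. Read off what sits on the reacting atoms. Start with the alkyne, `COc1ccccc1[C:4]#[C:5]C`. What does C4 carry? A benzene ring, and that ring has a methoxy group on the carbon next to the one bonded to C4. And C5? A methyl group. Each alkyne carbon has one substituent and no hydrogen, and the two substituents are different.

Now turn to the partner, `[CH:7]#[N+:8][CH2-:9]`. You have a chain of three atoms here: C7, N8 and C9. C7 bears one hydrogen and is joined to N8 by a triple bond. N8 bears a formal positive charge. C9 is a methylene end with two hydrogens and a formal negative charge, and a single bond joins it to N8. The two outer atoms of this chain, C7 and C9, carry hydrogen alone. These are the atoms that meet the alkyne.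

The step drawn here, read from left to right, is a 1,3-dipolar cycloaddition of a nitrile ylide to an alkyne.

What changes between the two sides? Two bonds form: C7-C4 and C9-C5. Read the pairing off the labels. C7, the end with one hydrogen, bonds to C4, the alkyne carbon with the benzene ring. C9, the methylene end, bonds to C5, the alkyne carbon with the methyl group. Does anything break? As drawn, no bond is lost. C4-C5 drops to a double bond, and the triple bond of the ylide appears as a double bond in the product. The formal charges on N8 and C9 are gone as well.

What do you get? The product `COc1ccccc1[C:4]1=[C:5](C)[CH2:9][N:8]=[CH:7]1` has a five-membered ring with one nitrogen in it. Walk round it from C4: you pass C5, C9, N8 and C7, and you are back at C4. C4 keeps the benzene ring with its methoxy group, and C5 keeps the methyl group. N8 has its double bond to C7, which keeps its one hydrogen. C9 is the one ring atom with two hydrogens.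

Counted from the complex of the two partners, the energies are electronic, at B3LYP-D3(BJ)/def2-SVP in the gas phase; how far a bond has come is measured by the share made of its change in Wiberg bond order from end to end of the path. The step has a barrier of 16.0 kcal/mol and a reaction energy of -83.1 kcal/mol. At the saddle point C7-C4 measures 2.47 Å (bond order 0.19) and C9-C5 measures 2.43 Å (bond order 0.22). At the saddle point the two forming bonds have come 20% of their way on the mean; its class, 207 steps computed alike, has a median of 19%, with eight of ten from 16% to 20%: this step lies at the upper edge of that span, within a point of its end. These steps split at their median reaction energy, -86.8 kcal/mol: the more downhill half has its saddle points at a median of 18%, the other half at 19%: within a point of each other: in this class the two halves do not part; this step is of the less downhill half. Taken class by class, 167 classes computed alike: the classes' saddle points lie at a median of 26% in the third with the most downhill median reaction energies (-107.9 kcal/mol to -35.0 kcal/mol), 39% in the middle third, 51% in the third at the uphill end (-7.8 kcal/mol to +38.4 kcal/mol); this step's class, at -86.8 kcal/mol, belongs to the first third; for related steps textbooks know this direction, the more downhill the earlier the saddle point, as the Hammond postulate. Within 3 points of the median of this step's class: there lie eight of ten or more of its steps, and so much a next step of the class has to allow for.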